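Across each step every atom keeps its partners, the rings stay whole, and the drawing of the end is the drawing of the start: this holds for `[O:2]=[C:5]([NH:3][c:1]1c(nc2c(CCc3ccccc3)cccn12)C)C` (case A) and for `n1nc([c:9]([C:8]([NH:10][c:11]2c3c(cccc3)n(Cc3c(cc(Cl)cc3)Cl)n2)=[O:6])s1)C` (case B). Each shows a turn around the carbon-nitrogen bond of an N-aryl amide. In both drawings the nitrogen of the axis carries a hydrogen, a carbonyl carbon and a carbon of an aromatic ring, and that ring carbon belongs to an azole fused to a further ring: the imidazole ring of an imidazopyridine in case A, the pyrazole ring of an indazole in case B. The source of coordinates and energies is OrbMol v2 (a neural network potential). The carbonyl ends of the axes part company: in case A, C5 bears O2 and a methyl group, whereas in case B, C8 bears O6 and C9, a carbon of a thiadiazole ring that stands between sulfur and a methyl-bearing carbon. The aryl ends differ as well: C1 stands between the bridgehead nitrogen and a methyl-bearing carbon, whereas C11 stands between a ring nitrogen and a ring-fusion carbon. The molecules differ in more than the groups next to the axis. Case A carries a phenylethyl chain on its pyridine ring, and case B carries a dichlorobenzyl group on a pyrazole nitrogen of its indazole.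

In case A the turn carries O2 and the methyl group on C5 around the axis, while N3 keeps H3 and C1. The side of O2 of case A is held by H3 in the first minimum and by C1 in the second minimum. C5-N3 of case A goes from 1.38 Å in the first minimum to 1.45 Å in the transition structure and to 1.38 Å in the second minimum. OrbMol v2 stands in for ωB97M-V with def2-TZVPD. Each profile joins its minima through a transition state. Energies are gas-phase electronic energy, counted from the first minimum. The turn crosses a 17.0 kcal/mol barrier for case A. Each barrier comes from one starting conformer only. The step of case A ends 1.6 kcal/mol above its start.

Case B turns about its own axis, with O6 and C9 on the carbonyl end and H10 and C11 on the nitrogen end. In the first minimum C11 of case B stands on the side of O6, and in the second minimum H10 does. C8-N10 of case B reads 1.45 Å at the saddle point, against 1.37 Å in the first minimum and 1.37 Å in the second minimum. The thiadiazole ring hangs on C8 through C9, and the indazole hangs on N10 through C11, each on a single bond. The group joined through C9-C8 of case B turns as well, and the group joined through N10-C11 of case B turns as well. With these motions included, the path runs through a saddle point 11.8 kcal/mol above the start for case B. Each molecule has one computed saddle point here, and others may exist. The end of case B lies at 0.7 kcal/mol against the start, which counts as level. The comparison below sets the saddle of each molecule against its own first minimum. Case B passes over a barrier 5.2 kcal/mol lower than that of case A.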